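`C/[CH:4]=[C:7](\C)[CH2:1][NH2:3]`

The bonds that change lie in a ring of six atoms at the saddle point: C1, N3, H3, H4, C4 and C7. In the reactant `C/[CH:4]=[C:7](\C)[CH2:1][NH2:3]` the methylene carbon C1 is attached to the alkene carbon C7 and carries the amino nitrogen N3, which bears H3; the other alkene carbon, C4, bears H4. The whole transformation reads `C/[CH:4]=[C:7](\C)[CH2:1][NH2:3]>>[NH:3]=[CH2:1].C[C:4]#[C:7]C.[H][H]`. Three molecules leave the one reactant: the imine `C=N`, the alkyne `CC#CC` and dihydrogen `[H][H]`.

Read from the drawn structures, three bonds are given up and one is made. C1-C7 breaks, and this separates the nitrogen-bearing fragment from the four-carbon chain. N3-H3 breaks and C4-H4 breaks. The two hydrogen atoms set free in this way join, so that H3-H4 forms. The bond C1-N3 rises to a double bond in the imine. Between C7 and C4 the drawn double bond of the reactant stands as a triple bond in the alkyne.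

Two questions are open for a fragmentation of this kind. How high is the barrier, and how much does that number move when the level of theory is changed? For the convention used in what follows, barriers are counted from the minimum at the reactant end of the path; unless something else is named they are given in electronic energy, in the gas phase, at B3LYP-D3(BJ)/def2-SVP. The saddle point and the minima on both sides of it were optimised at that level alone, and every other level enters as a single point on those structures.

For the geometry's own level the calculation gives a barrier of 99.7 kcal/mol in electronic energy above the minimum at the reactant end of the path at B3LYP-D3(BJ)/def2-SVP in the gas phase. The accompanying thermochemistry is a reaction energy of 66.0 kcal/mol in electronic energy between the minima at the two ends of the path at B3LYP-D3(BJ)/def2-SVP in the gas phase.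

The nearest variation leaves out the dispersion term, and the calculation then gives a barrier of 100.2 kcal/mol in electronic energy above the minimum at the reactant end of the path at B3LYP/def2-SVP//B3LYP-D3(BJ)/def2-SVP in the gas phase. As for the size of this effect, at B3LYP-D3(BJ)/def2-SVP, in electronic energy, the D3(BJ) dispersion term moves the barrier, counted from the minimum at the reactant end of the path, by 0.5 kcal/mol, which counts as about the same.

Next comes a level that differs in functional and basis set alike, for which the calculation gives a barrier of 104.0 kcal/mol in electronic energy above the minimum at the reactant end of the path at M06-2X/def2-TZVP//B3LYP-D3(BJ)/def2-SVP in the gas phase. Against the starting value, in electronic energy in the gas phase, the change from B3LYP-D3(BJ)/def2-SVP to M06-2X/def2-TZVP//B3LYP-D3(BJ)/def2-SVP raises the barrier, counted from the minimum at the reactant end of the path, by 4.3 kcal/mol. The same single points yield a reaction energy of 63.6 kcal/mol in electronic energy between the minima at the two ends of the path at M06-2X/def2-TZVP//B3LYP-D3(BJ)/def2-SVP in the gas phase.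

For the remaining level the calculation gives a barrier of 105.8 kcal/mol in electronic energy above the minimum at the reactant end of the path at ωB97M-V/def2-TZVP//B3LYP-D3(BJ)/def2-SVP in the gas phase, and alongside it a reaction energy of 65.2 kcal/mol in electronic energy between the minima at the two ends of the path at ωB97M-V/def2-TZVP//B3LYP-D3(BJ)/def2-SVP in the gas phase. Set against the geometry's own level, in electronic energy in the gas phase, the change from B3LYP-D3(BJ)/def2-SVP to ωB97M-V/def2-TZVP//B3LYP-D3(BJ)/def2-SVP raises the barrier, counted from the minimum at the reactant end of the path, by 6.1 kcal/mol.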